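I start with what the forecaster had. It saw the two structures, the bonds that change, the level, the medium and the question. It had no number from the calculation. I will begin from the same place. The drawing comes first: `Cl[C:6]#[N+:5][O-:8].COB(OC)[C:4]#[CH:9]>>COB(OC)[c:4]1[o:8][n:5][c:6](Cl)[cH:9]1`.

As drawn, from left to right, this step is a 1,3-dipolar cycloaddition of a nitrile oxide to an alkyne.

Partner A is `[O-:8][N+:5]#[C:6]Cl`, which bears N5, C6 and O8, and partner B is `[CH:9]#[C:4]B(OC)OC`, which bears C4 and C9.

I read the drawing atom by atom. Partner A is a short chain: chlorine on C6, then N5, then O8. N5 carries a positive formal charge. O8 carries a negative one. Partner B has a triple bond between C4 and C9. C4 bears the boron with its two methoxy groups. C9 is the terminal carbon and bears a hydrogen. Two bonds form. C6-C9 joins the chlorine-bearing carbon to the terminal alkyne carbon. O8-C4 joins the oxygen to the boron-bearing carbon. The product ring has five atoms: C4, O8, N5, C6 and C9. The boron group stays on C4 and the chlorine stays on C6. That much I can commit to from the structures alone.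

Now the forecaster's reasoning. The forecaster reasoned that chlorine on C6 would make that carbon the electrophilic end of the dipole. It argued that O8 would remain the nucleophilic end. It reasoned that the boron group would act as a pi acceptor and polarize the triple bond. The forecaster mistook C9 for the nucleophilic end of the alkyne and C4 for the electrophilic end, though a pi acceptor on C4 makes C9 the electrophilic end. The forecaster judged that this supposed double match should lower the barrier. It reasoned that the carbon end of the dipole would be the more reactive terminus. The forecaster expected C6-C9 to be the shorter forming bond and O8-C4 to lag behind it. The forecaster expected a strongly exothermic step. It reasoned that such a step should reach its transition state early, with both partners still close to linear. It guessed a figure for the barrier and a length for each forming bond.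

I take up the calculation one question at a time. I begin at the saddle point. The saddle point carries a single imaginary frequency of 369i cm-1. What moves in that mode? Of the stretching of the two forming bonds in the imaginary mode, C6-C9 makes up 81%.

Where do the two forming bonds stand? The optimised structure has C6-C9 at 2.23 Å at the transition state. The forecast of 2.20 Å for C6-C9 is 0.03 Å shorter than the calculated value and counts as a hit. Next I read O8-C4 at 2.57 Å. The forecast of 2.45 Å for O8-C4 is 0.12 Å shorter than the calculated value and counts as a hit.

I want a yardstick for these distances, so I go to the closed ring. There I read C6-C9 at 1.42 Å at the product end of the path and O8-C4 at 1.36 Å.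

Distances alone are one measure, and I want a second. By bond order is meant the Wiberg bond order in the IAO basis, at B3LYP-D3(BJ)/def2-SVP. How far have the new bonds come? The calculation has C6-C9 with a bond order of 0.24 at the transition state and O8-C4 with a bond order of 0.13. Inside the partners I read N5-O8 with a bond order of 1.43, C6-N5 with a bond order of 2.08 and C9-C4 with a bond order of 2.64. On average the two forming bonds stand at 15% of their change in bond order. The blind forecast that the transition state would be early holds: the transition state is early. On the course of the path, along the path the bonds change in one stage.

Now the energies. Energies are given in electronic energy at ωB97M-V/def2-TZVP//B3LYP-D3(BJ)/def2-SVP in the gas phase and a barrier is counted from the separated molecules, unless something else is named.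

Getting to the saddle point costs each partner something. Partner A pays an electronic distortion energy of partner A of 11.0 kcal/mol at B3LYP-D3(BJ)/def2-SVP in the gas phase. Partner B pays an electronic distortion energy of partner B of 3.1 kcal/mol at B3LYP-D3(BJ)/def2-SVP in the gas phase. Against these costs stands an electronic interaction energy of -12.2 kcal/mol between the two distorted partners at the transition state at B3LYP-D3(BJ)/def2-SVP in the gas phase.

I check the frontier orbitals next. Here the gap from the HOMO of partner B to the LUMO of partner A at B3LYP-D3(BJ)/def2-SVP, 7.3 eV, is larger than the gap from the HOMO of partner A to the LUMO of partner B at B3LYP-D3(BJ)/def2-SVP, 6.8 eV.

Then the two ends of the step. The drawn change comes with a -91.5 kcal/mol reaction energy at ωB97M-V/def2-TZVP//B3LYP-D3(BJ)/def2-SVP in the gas phase, in electronic energy, between the separate, relaxed molecules of the two sides.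

One question remains, the height of the climb. The step has to clear a 7.2 kcal/mol barrier at ωB97M-V/def2-TZVP//B3LYP-D3(BJ)/def2-SVP in the gas phase, in electronic energy, above the separated molecules. The blind forecast of 11.0 kcal/mol for the barrier in electronic energy above the separated molecules at ωB97M-V/def2-TZVP//B3LYP-D3(BJ)/def2-SVP in the gas phase lies 3.8 kcal/mol over the calculated value.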